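Which bonds change in the step `Fc1ccc([C:3]#[N+:1][O-:6])cc1.C[C:7]#[C:4]C=O>>C[c:7]1[c:3](-c2ccc(F)cc2)[n:1][o:6][c:4]1C=O`, and how high is its barrier?

At the saddle point the reacting atoms form a ring of five atoms: C3, N1, O6, C4 and C7. Three of them come from the nitrile oxide `[O-:6][N+:1]#[C:3]c1ccc(F)cc1`. There C3 carries the fluorophenyl group, with the fluorine para to C3 on the benzene ring, and a triple bond joins C3 to N1; N1 bears a formal plus charge and is joined by a single bond to O6, which bears a formal minus charge. The other two come from the alkyne `C[C:7]#[C:4]C=O`: C7 carries the methyl group, C4 carries the formyl group, and a triple bond joins C7 to C4.

C3 and O6 are the two ends of the chain C3, N1, O6, and C7 and C4 are the two ends of the triple bond, so a ring closes when the ends of one molecule bond to the ends of the other. Two orientations of the alkyne can be drawn for this closure. The product `C[c:7]1[c:3](-c2ccc(F)cc2)[n:1][o:6][c:4]1C=O` is drawn with C3-C7 and O6-C4 as its new bonds. In it the methyl group stands on C7, between C3 and C4; the formyl group stands on C4, which is bonded to O6; the fluorophenyl group stays on C3. The ring of the product is an isoxazole, and as drawn it bears no formal charges. In a Kekulé drawing of that ring, C3-N1 drops to a double bond and C7-C4 drops to a double bond, while N1-O6 is a single bond on both sides.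

Each number in a solvent rests on single points at the gas-phase geometries, in electronic energy at B3LYP-D3(BJ)/def2-SVP, and is set against the gas phase; the barrier is counted from the complex of the two partners; up to 0.5 kcal/mol counts as about the same. The calculation finds a barrier of 19.5 kcal/mol in the gas phase. The conductor-like model lowers the barrier by 1.3 kcal/mol in acetonitrile and lowers it by 0.7 kcal/mol in toluene. SMD lowers the barrier by 0.9 kcal/mol in acetonitrile and raises it by 0.2 kcal/mol in toluene: the second counts as about the same as in the gas phase. Between the conductor-like model and SMD the barrier differs most for toluene: by 0.9 kcal/mol, SMD's being the higher. Charges are IAO charges. The labelled atoms are C3, N1 and O6 of the nitrile oxide and C7 and C4 of the alkyne, and at them C3-C7 and O6-C4 form, while C3-N1 and C7-C4 drop to double bonds in the Kekulé drawing. Signs aside, the labelled atoms bear 0.20 e less charge at the transition state than at the reactant end of the path. In every 100 steps computed alike whose labelled atoms bear over 0.10 e less charge, signs aside, at the transition state, acetonitrile in the conductor-like model lowers the barrier in 31, raises it in 33 and leaves it about the same in 36: this step belongs to the 31 with the lower barrier; in SMD acetonitrile lowers this step's barrier.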